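`O=C(C(F)(F)F)[C:6]1([N+:7](=[O:1])[O-:4])CCC[CH2:2]1`

Two groups sit on ring carbon C6 of the cyclopentane `O=C(C(F)(F)F)[C:6]1([N+:7](=[O:1])[O-:4])CCC[CH2:2]1`: a trifluoroacetyl group, joined through its carbonyl carbon, and a nitro group, joined through N7. N7 bears O1 and O4 and is drawn with a positive formal charge, and O4 with a negative one. The ring neighbour C2 is a methylene carbon, and one of its two hydrogens is named H2. The reaction as drawn is `O=C(C(F)(F)F)[C:6]1([N+:7](=[O:1])[O-:4])CCC[CH2:2]1>>O=C(C(F)(F)F)[C:6]1=[CH:2]CCC1.[N:7](=[O:1])[OH:4]`. The step drawn here, read from left to right, is a five-centre loss of nitrous acid from a nitroalkane. Two bonds break, C2-H2 and C6-N7, and one forms, H2-O4. C2-C6 rises to a double bond. The ring product `O=C([C:6]1=[CH:2]CCC1)C(F)(F)F` is a cyclopentene in which C6 bears the trifluoroacetyl group on the new double bond and C2 bears one hydrogen. The other product, `[O:1]=[N:7][OH:4]`, is uncharged as drawn, with N7 bonded to O1 and to O4, and O4 now bearing the former H2.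

Electronic energies in the gas phase, barriers from the reactant at its lowest located minimum; both levels on geometries from B3LYP-D3(BJ)/def2-SVP. This step's barrier reads 38.5 kcal/mol at B3LYP/def2-SVP and 38.7 kcal/mol at B3LYP-D3(BJ)/def2-SVP, a move by +0.2 kcal/mol. In its class the 94 steps computed alike have a median move of +0.4 kcal/mol; between -0.3 kcal/mol and +1.1 kcal/mol fall eight of ten moves: this step lies inside that span. A small median move, +0.4 kcal/mol: the allowance is what to mind; the barrier at B3LYP-D3(BJ)/def2-SVP of a next step computed alike is estimated by its barrier at B3LYP/def2-SVP with the class's median added, give or take 0.7 kcal/mol: in the class itself that held for eight of ten or more of the steps. 0.2 kcal/mol is this step's miss with nothing added, 0.2 kcal/mol its miss with the median added (38.5 kcal/mol gives 38.9 kcal/mol, against 38.7 kcal/mol at B3LYP-D3(BJ)/def2-SVP); the second is within the allowance. This step is not among the 94 steps counted.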